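`CC[C:5](C)=[N+:8]=[N-:2].c1cc([C:1]#[CH:3])ccn1`

Let us begin with what is on the board. C5 carries a methyl group and an ethyl group and is double-bonded to N8, and N2 is the terminal nitrogen of the diazo unit. On the alkyne, C1 carries the pyridine ring and C3 carries a hydrogen. Here is the step as drawn: `CC[C:5](C)=[N+:8]=[N-:2].c1cc([C:1]#[CH:3])ccn1>>CC[C@@:5]1(C)[N:8]=[N:2][CH:3]=[C:1]1c1ccncc1`. As drawn, from left to right, this step is a 1,3-dipolar cycloaddition of a diazo compound to an alkyne. Two bonds form, C5-C1 and N2-C3, and they close a five-membered ring. C5-N8 drops to a single bond, and C1-C3 drops from a triple to a double bond. In the product, C5 is a quaternary carbon.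

How high should the climb be from these structures alone? The forecaster reasoned that the two alkyl groups should make the diazo compound reactive toward an alkyne. It thought the pyridine ring should activate the triple bond. The forecaster also expected those same alkyl groups to get in the way at C5. What about the end of the step? The forecaster reasoned that the new single bonds should make the step release energy. It mistakenly expected the quaternary C5 to block any later rearrangement to a pyrazole (C5 has no hydrogen to shift, but an alkyl group can still migrate), and it expected less release on that account.

Now we need numbers, and with them a convention: the level is ωB97M-V/def2-TZVP//B3LYP-D3(BJ)/def2-SVP in the gas phase, the energies are given in electronic energy and a barrier is counted from the separated molecules, unless something else is named. The calculation finds a barrier of 10.2 kcal/mol at ωB97M-V/def2-TZVP//B3LYP-D3(BJ)/def2-SVP in the gas phase, in electronic energy, above the separated molecules. Concerning the height of the climb, the blind forecast of 12.0 kcal/mol for the barrier in electronic energy above the separated molecules at ωB97M-V/def2-TZVP//B3LYP-D3(BJ)/def2-SVP in the gas phase came out 1.8 kcal/mol too high, which counts as a hit.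

Let us walk through the kinds of energy. Zero-point energy is the vibrational energy that a molecule keeps even in its lowest state. Counting it, we reach a barrier of 11.3 kcal/mol at ωB97M-V/def2-TZVP//B3LYP-D3(BJ)/def2-SVP in the gas phase, in electronic energy with zero-point energy, above the separated molecules. Enthalpy gives a barrier of 10.8 kcal/mol at ωB97M-V/def2-TZVP//B3LYP-D3(BJ)/def2-SVP in the gas phase, in enthalpy, above the separated molecules. Free energy gives a barrier of 24.1 kcal/mol at ωB97M-V/def2-TZVP//B3LYP-D3(BJ)/def2-SVP in the gas phase, in free energy (harmonic, 1 atm), above the separated molecules. The low-mode treatment gives a barrier of 24.8 kcal/mol at ωB97M-V/def2-TZVP//B3LYP-D3(BJ)/def2-SVP in the gas phase, in free energy (low modes after Grimme, 1 atm), above the separated molecules. Changing the standard state brings us to a barrier of 22.2 kcal/mol at ωB97M-V/def2-TZVP//B3LYP-D3(BJ)/def2-SVP in the gas phase, in free energy (harmonic, 1 M), above the separated molecules. With the low-mode treatment back in place, we have a barrier of 22.9 kcal/mol at ωB97M-V/def2-TZVP//B3LYP-D3(BJ)/def2-SVP in the gas phase, in free energy (low modes after Grimme, 1 M), above the separated molecules.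

So far every count starts from the separated molecules. The complex of the two partners offers a second starting point. That zero gives a barrier of 15.2 kcal/mol at ωB97M-V/def2-TZVP//B3LYP-D3(BJ)/def2-SVP in the gas phase, in electronic energy, above the complex of the two partners. Its counterpart with the low-mode treatment is a barrier of 17.1 kcal/mol at ωB97M-V/def2-TZVP//B3LYP-D3(BJ)/def2-SVP in the gas phase, in free energy (low modes after Grimme, 1 atm), above the complex of the two partners. How far apart do the two zeros lie? Counted from the complex of the two partners the barrier in electronic energy at B3LYP-D3(BJ)/def2-SVP in the gas phase is 7.0 kcal/mol higher than counted from the separated molecules. The depth of the complex is no sharp number here: in a double-zeta basis close partners borrow each other's basis functions, and that lowers both the complex and the transition state by a few kcal/mol against the separated molecules.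

Where does the step lead? The blind forecast of -42.0 kcal/mol for the reaction energy in electronic energy between the separate, relaxed molecules of the two sides at ωB97M-V/def2-TZVP//B3LYP-D3(BJ)/def2-SVP in the gas phase came out 18.1 kcal/mol too high. The calculation arrives at a -60.1 kcal/mol reaction energy at ωB97M-V/def2-TZVP//B3LYP-D3(BJ)/def2-SVP in the gas phase, in electronic energy, between the separate, relaxed molecules of the two sides. The path shows a -53.8 kcal/mol reaction energy at ωB97M-V/def2-TZVP//B3LYP-D3(BJ)/def2-SVP in the gas phase, in electronic energy, between the minima at the two ends of the path. We also have a -49.0 kcal/mol reaction energy at B3LYP-D3(BJ)/def2-SVP in the gas phase, in electronic energy, between the minima at the two ends of the path.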